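The bonds to be made and broken carry their atom labels in the reaction `Fc1ccccc1[C:3]#[N+:2][O-:9].COC(=O)[C:5]#[C:4]C(F)(F)F>>COC(=O)[c:5]1[o:9][n:2][c:3](-c2ccccc2F)[c:4]1C(F)(F)F`. The step drawn here, read from left to right, is a 1,3-dipolar cycloaddition of a nitrile oxide to an alkyne. Two bonds form, C3-C4 and O9-C5, and no drawn bond breaks outright. The nitrile oxide `[O-:9][N+:2]#[C:3]c1ccccc1F` contains the three-atom chain C3, N2, O9, with a triple bond between C3 and N2, a formal positive charge on N2 and a formal negative charge on O9. C3 bears a benzene ring, and the ring carbon next to the point of attachment carries a fluorine atom. The alkyne `COC(=O)[C:5]#[C:4]C(F)(F)F` has its triple bond between C4 and C5. C5 carries a methyl ester group, bonded through its carbonyl carbon, and C4 carries a trifluoromethyl group. The product `COC(=O)[c:5]1[o:9][n:2][c:3](-c2ccccc2F)[c:4]1C(F)(F)F` is an isoxazole, a five-membered ring running O9, N2, C3, C4, C5. The fluorophenyl ring stands on C3, the trifluoromethyl group on C4, and the ester group on C5, the ring carbon bonded to O9. In the Kekulé drawing of this ring, C3-N2 and C4-C5 are double bonds, each of them triple in its reactant, and the formal charges on N2 and O9 are gone. The geometries are those optimised in the gas phase, and a solvent model enters by single-point energies on them; every barrier here is an electronic energy at B3LYP-D3(BJ)/def2-SVP; each barrier stands above the separated molecules. This step's barrier stands at 4.9 kcal/mol in the gas phase and at 6.1 kcal/mol in a conductor-like polarizable continuum model of acetonitrile: the change of medium shifts the barrier by +1.2 kcal/mol. Among the steps counted for the class, 285 in all, the median of the shifts is +2.0 kcal/mol, and +1.1 kcal/mol to +2.9 kcal/mol is the span of eight in ten; this step is one of the counted; it lies within that span. With a further step of the class in view, the barrier in the conductor-like model of acetonitrile is estimated as the one in the gas phase plus 2.0 kcal/mol; the margin on that is 0.9 kcal/mol, the farthest that the span runs from its median; the margin is as wide as the shift scatters in the class and says nothing of a model's accuracy. This step's barrier by the rule is 4.9 kcal/mol plus 2.0 kcal/mol, which is 6.9 kcal/mol; in the conductor-like model of acetonitrile the calculation finds 6.1 kcal/mol, so that 0.8 kcal/mol lies between the two, inside the margin; with nothing added the gap would be 1.2 kcal/mol.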